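`C1CC1[N+:7](=[CH2:5])[O-:6].FC(F)(F)[C:9]#[N:1]`

Note to self, straight off the drawing: a cyclopropyl group sits on N7, the nitrogen of the nitrone, and a trifluoromethyl group sits on C9, the carbon of the cyano group, while C5 is a bare methylene end and N1 is the bare nitrogen end of the cyano group. The step as drawn: `C1CC1[N+:7](=[CH2:5])[O-:6].FC(F)(F)[C:9]#[N:1]>>FC(F)(F)[C:9]1=[N:1][CH2:5][N:7](C2CC2)[O:6]1`. As drawn, from left to right, this step is a 1,3-dipolar cycloaddition of a nitrone to a cyano group. On the left, `[CH2:5]=[N+:7]([O-:6])C1CC1` is the nitrone, with a formal plus on N7 and a formal minus on O6. Its partner `[N:1]#[C:9]C(F)(F)F` is the molecule with the cyano group, and it carries no formal charges. Each of the two gives two atoms to the new bonds. On the right, `FC(F)(F)[C:9]1=[N:1][CH2:5][N:7](C2CC2)[O:6]1` is one neutral molecule with a ring of five atoms. Two bonds are new on the product side: C5-N1 joins the methylene end to the cyano nitrogen, and O6-C9 joins the nitrone oxygen to the cyano carbon. No bond is lost outright. C5-N7, the double bond of the nitrone, drops to a single bond. N1-C9, a triple bond on the left, stands as a double bond on the right. Each reaction energy is the difference between the separate, relaxed molecules of the two sides: what the product side has, less what the reactant side has; throughout this class two molecules become one; geometries, harmonic frequencies and energies are all computed at B3LYP-D3(BJ)/def2-SVP in the gas phase. This step's reaction energy is -32.7 kcal/mol in electronic energy and -29.1 kcal/mol with zero-point energy: a correction of +3.6 kcal/mol. Every vibration keeps some energy even at absolute zero, its zero-point energy; two molecules end as one, so free motion has turned into further vibrations, and the product side holds more zero-point energy. For the 22,029 computed steps of whatever class in which two molecules become one, the largest with 28 non-hydrogen atoms, the correction has a median of +4.5 kcal/mol, and four in five lie between +3.4 kcal/mol and +5.6 kcal/mol; a step of an unknown class can go by this: add 4.5 kcal/mol to its electronic reaction energy, give or take 1.1 kcal/mol. That margin comes from the classes counted, most of them cycloadditions, and holds less often outside them. Narrowed to this class (67 counted steps) the median correction is +3.6 kcal/mol and four in five fall between +3.3 kcal/mol and +3.8 kcal/mol; the step told here stands inside that range. With the class known, add 3.6 kcal/mol to a further step's electronic reaction energy to get the one with zero-point energy, with a margin of 0.3 kcal/mol, as far as that range reaches from the median; neither margin says how accurate a reaction energy is at this level: each measures the spread of the correction. On this step, by the count of molecules alone, -32.7 kcal/mol plus 4.5 kcal/mol gives -28.2 kcal/mol, 0.9 kcal/mol from the computed -29.1 kcal/mol: inside the count's margin of 1.1 kcal/mol. The class's rule on this step: -32.7 kcal/mol plus 3.6 kcal/mol gives -29.1 kcal/mol, which is the computed value to the tenth; here the class's rule comes nearer.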